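What changes when the trifluoromethyl group on this ketone is replaced by a pentafluorophenyl group?

Start with the drawings. In `C[C:8]1([C:1](=O)C(F)(F)F)[CH:4]=[CH:3][CH:9]=[CH:5]1` and in `C[C:8]1([C:1](=O)c2c(F)c(F)c(F)c(F)c2F)[CH:4]=[CH:3][CH:9]=[CH:5]1`, a five-membered ring carries a methyl group and a ketone carbon, C1, on its ring carbon C8. The ring neighbours of C8 are C4 and C5, and each of them has one hydrogen. The reaction moves C1 around the ring: `C[C@:8]1([C:1](=O)C(F)(F)F)[CH:4]=[CH:3][CH:9]=[CH:5]1>>C[C:8]1=[CH:5][CH:9]=[CH:3][C@@H:4]1[C:1](=O)C(F)(F)F`. C1-C8 breaks and C1-C4 forms, C3-C4 and C5-C9 drop to single bonds, C3-C9 rises to a double bond, and the methyl group stays on C8, which ends up in a ring double bond to C5. The group that varies stands on C1 itself, the one atom that both loses a bond and gains one. It is trifluoromethyl in one member and pentafluorophenyl in the other.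

The forecaster reasoned that a more electron-poor C1 should lower the barrier of the shift. It thought the trifluoromethyl group would pull on C1 strongly by induction alone. The forecaster expected the pentafluorophenyl ring to feed some density back into the carbonyl and blunt C1 as an acceptor. The forecaster concluded that the trifluoromethyl member would have the lower barrier, and it guessed a clear gap between the two.

Unless something else is named, an energy here is an electronic energy at ωB97M-V/def2-TZVP on geometries from B3LYP-D3(BJ)/def2-SVP in the gas phase, and a barrier is counted from the reactant at its lowest located minimum. The blind forecast that the trifluoromethyl member would have the lower barrier does not hold: the barrier in electronic energy above the reactant at its lowest located minimum at ωB97M-V/def2-TZVP//B3LYP-D3(BJ)/def2-SVP in the gas phase for the trifluoromethyl member, 24.3 kcal/mol, is higher than that for the pentafluorophenyl member, 20.2 kcal/mol. As for the size, the blind forecast of 2.0 kcal/mol for the gap by which the trifluoromethyl member would lie below the other, both barriers taken in electronic energy above the reactant at its lowest located minimum at ωB97M-V/def2-TZVP//B3LYP-D3(BJ)/def2-SVP in the gas phase, came out 6.1 kcal/mol too large. Read from one member to the other, the barrier in electronic energy above the reactant at its lowest located minimum at ωB97M-V/def2-TZVP//B3LYP-D3(BJ)/def2-SVP in the gas phase of the pentafluorophenyl member lies 4.1 kcal/mol below that of the trifluoromethyl member.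

Now open each transition state and take the bonds one at a time. By bond order is meant the Wiberg bond order in the IAO basis, by charge the IAO charge, at B3LYP-D3(BJ)/def2-SVP. The group stands on C1, and C1 has two bonds in play: C1-C8, which breaks, and C1-C4, which forms. Compare the two members on exactly these bonds and on the ring carbons they involve. The two members are about the same in the share of its change in bond order that C1-C4 has made, the share of its change in bond order that C1-C8 has made, the charge on C8 and the charge on C4, all at the transition state. At the transition state of the pentafluorophenyl member, C1-C4 and C1-C8 are about equally far along. For the position along the path, the transition state is central in both members. Then the atom that carries the group: the charge on C1 at the transition state of the pentafluorophenyl member, 0.37 e, is more positive than that at the transition state of the trifluoromethyl member, 0.31 e.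

At the end of the step, the reaction energy in electronic energy between the separate, relaxed molecules of the two sides at ωB97M-V/def2-TZVP//B3LYP-D3(BJ)/def2-SVP in the gas phase for the trifluoromethyl member, -2.6 kcal/mol, and that for the pentafluorophenyl member, -1.6 kcal/mol, are about the same. Finally, the barrier in electronic energy above the reactant at its lowest located minimum at B3LYP-D3(BJ)/def2-SVP in the gas phase for the trifluoromethyl member, 21.4 kcal/mol, is higher than that for the pentafluorophenyl member, 18.1 kcal/mol.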